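`CC(=O)O[C:3]1=[C:1](C)[CH2:8][O:7][C:4](=O)[CH2:5]1>>CC(=O)O[C:3]([C:1](C)=[CH2:8])=[CH2:5].O=[C:4]=[O:7]`

`C[C:1]1=[C:3](C2CCCC2)[CH2:5][C:4](=O)[O:7][CH2:8]1>>C[C:1]([C:3](C1CCCC1)=[CH2:5])=[CH2:8].O=[C:4]=[O:7]`

Each of the two reactions drawn here, read from left to right, is a retro-hetero-Diels-Alder loss of carbon dioxide from a 3,6-dihydro-2-pyranone to a diene.

The acetoxy member and the cyclopentyl member share one six-membered ring of five carbon atoms and one oxygen atom. In both, the ring runs from C3 through C1, C8, O7, C4 and C5 back to C3. C4 is the carbonyl carbon of the ring ester, O7 is its ring oxygen, C8 and C5 are methylene carbons, and C3-C1 is the ring's double bond, with a methyl group on C1. Two bonds break, C5-C4 and C8-O7, and no new bond joins atoms that were apart. C5-C3 rises to a double bond, C1-C8 rises to a double bond, O7-C4 rises to a double bond, and C3-C1 drops to a single bond. The one group that is changed sits on C3: an acetoxy group, bound through its ester oxygen, in the acetoxy member, and a cyclopentyl ring, bound through one of its carbons, in the cyclopentyl member. C3 belongs to neither broken bond; it stands next to C5, an end of C5-C4. The products are carbon dioxide, made of C4, O7 and the carbonyl oxygen, and a diene with the chain C5, C3, C1, C8, which keeps the methyl group on C1 and the changed group on C3.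

Both members' barriers are counted from the reactant at its lowest located minimum; no structure is optimised anew for either level: the geometries are those of B3LYP-D3(BJ)/def2-SVP; two barriers that lie 1.0 kcal/mol or less apart count as too close to call; electronic energy and the gas phase hold for every barrier here.

For the acetoxy member the barrier at B3LYP-D3(BJ)/def2-SVP is 39.4 kcal/mol, for the cyclopentyl member it is 38.2 kcal/mol; the gap is 1.2 kcal/mol, and the lower barrier is the cyclopentyl member's.

At ωB97M-V/def2-TZVP, the acetoxy member has a barrier of 44.5 kcal/mol and the cyclopentyl member one of 44.0 kcal/mol: the two lie 0.5 kcal/mol apart, too close to call.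

Between B3LYP-D3(BJ)/def2-SVP and ωB97M-V/def2-TZVP the two barriers move by +5.1 kcal/mol (the acetoxy member) and +5.8 kcal/mol (the cyclopentyl member); the gap, the cyclopentyl member's barrier less the acetoxy member's, goes from -1.2 kcal/mol to -0.5 kcal/mol: a move of 0.7 kcal/mol.

With 387 pairs of 306 reactions of this class counted, 5.7 kcal/mol is the median size of a barrier's move and 0.6 kcal/mol that of a gap's; eight of ten gaps move by 1.3 kcal/mol or less; among the 267 pairs with a called gap at B3LYP-D3(BJ)/def2-SVP the order is the same at ωB97M-V/def2-TZVP for 226, the other way round for none and too close to call for 41; this pair is one of those counted.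

When a further pair of the class is taken up, carry the gap over from B3LYP-D3(BJ)/def2-SVP to ωB97M-V/def2-TZVP unchanged and allow 1.3 kcal/mol, which covers eight cases of ten; against a gap's 0.6 kcal/mol, a barrier's own median move is 5.7 kcal/mol: twice as much or more; these numbers leave aside how near either level comes to the truth.

This pair's gap moves by 0.7 kcal/mol, within the 1.3 kcal/mol that eight of ten keep; and the order that is called at B3LYP-D3(BJ)/def2-SVP cannot be called at ωB97M-V/def2-TZVP.

How often such an estimate holds was counted on some computed cases of the class; for further cases it may hold less often.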